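Which bonds have to be made and broken, and between which atoms, when the two molecules on the left of `O=c1o[cH:2][cH:1][cH:7][cH:4]1.COC(=O)[C:9](Cl)=[CH2:8]>>COC(=O)[C@:9]1(Cl)[C@H:2]2OC(=O)[C@H:4]([CH:7]=[CH:1]2)[CH2:8]1` become the one on the right?

As drawn, from left to right, this step is a Diels-Alder reaction of a 2-pyrone with an alkene.

The bonds to be made are C4-C8 and C2-C9, and every atom pair bonded on the left is still bonded on the right, so nothing breaks outright. In the drawing C8-C9 drops to a single bond, as do C1-C2 and C4-C7, and C7-C1 rises to a double bond. The pyrone is a six-membered ring of five carbons and one oxygen, with a carbonyl group on a ring carbon next to that oxygen. Its reacting ends are C2, which carries the ring oxygen, and C4, which carries the ring carbonyl carbon; each also bears one hydrogen. The alkene has a methylene end, C8, and a substituted end, C9, which carries a chlorine atom and a methyl ester group. C8 joins the pyrone on its carbonyl side, and C9 on its oxygen side. The right side is one bicyclic molecule in which C2 and C4 are linked by three bridges of two atoms each: C1 with C7, the ring oxygen with the carbonyl carbon, and C9 with C8. C2, C4 and C9 are drawn with defined stereochemistry in the product.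

The two reaction energies told here are taken between the separate, relaxed molecules of the two sides, as the product side's energy less the reactant side's; geometries, harmonic frequencies and energies are all computed at B3LYP-D3(BJ)/def2-SVP in the gas phase; throughout this class two molecules become one; free energies are for ideal gases at 298.15 K, each species at 1 atm. The electronic reaction energy of this step, -25.4 kcal/mol, becomes -7.0 kcal/mol in free energy: the correction amounts to +18.4 kcal/mol. The entropy term alone comes to +15.2 kcal/mol: the product is one molecule where two moved and turned freely, and that motion is now vibration; beside the entropy term stands +3.2 kcal/mol of zero-point energy and thermal enthalpy. Leaving the class aside and counting all 22,021 computed steps in which two molecules become one, none larger than 28 non-hydrogen atoms, +18.1 kcal/mol is the median correction, and from +16.1 kcal/mol to +19.7 kcal/mol lie four in five; so a step of no known class is estimated by its electronic reaction energy plus 18.1 kcal/mol, with 2.0 kcal/mol as the margin. The margin is too narrow for some kinds of joining, though, whose correction is only about 15 kcal/mol. Among 317 counted steps of this class the median correction is +18.8 kcal/mol; +18.1 kcal/mol to +19.5 kcal/mol holds four in five; this step's own correction lies inside that range. To estimate the reaction energy in free energy of a further step of this class, add 18.8 kcal/mol to its electronic reaction energy and allow 0.7 kcal/mol (how far that range reaches from its median); the margins told here describe the correction's spread, not the reaction energy's accuracy. For this step the count of molecules alone leads to -7.3 kcal/mol, the calculation to -7.0 kcal/mol: a gap of 0.3 kcal/mol, inside the count's margin of 2.0 kcal/mol. The class's rule on this step: -25.4 kcal/mol plus 18.8 kcal/mol gives -6.6 kcal/mol, 0.4 kcal/mol from the computed -7.0 kcal/mol, inside the class's margin of 0.7 kcal/mol; of the two the rule by the count of molecules lands nearer.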